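The structures already set out the question. In `CC(C)O[CH:2]=[C:8](C)C` a double bond joins C2 and C8, and its two carbons carry different groups. C2 carries the oxygen of an isopropoxy group and one hydrogen; C8 carries two methyl groups and no hydrogen. The partner, `[CH:7]#[N+:6][S-:1]`, is a chain of three heavy atoms, with C7 at one end, S1 at the other and N6 between them. As drawn, N6 has a formal positive charge and S1 a formal negative one, while C7 carries one hydrogen and is triple-bonded to N6.

Both ends of the chain must find a carbon of the double bond, and there are two ways to pair them. One pairing is drawn as `[CH:7]#[N+:6][S-:1].CC(C)O[CH:2]=[C:8](C)C>>CC(C)O[C@H:2]1[S:1][N:6]=[CH:7][C:8]1(C)C`. Here C7-C8 forms and S1-C2 forms: this is the methyl-bearing carbon at carbon path, in which the carbon with the two methyl groups meets C7 and the carbon with the oxygen meets the sulfur. The other pairing is `[CH:7]#[N+:6][S-:1].CC(C)O[CH:2]=[C:8](C)C>>CC(C)O[C@H:2]1[CH:7]=[N:6][S:1][C:8]1(C)C`, the methyl-bearing carbon at sulfur path, where C7-C2 forms and S1-C8 forms. On both paths C2-C8 drops to a single bond and N6-C7 drops from a triple to a double bond. The isopropoxy group and the methyl groups stay on their carbons throughout. Each product, `CC(C)O[C@H]1SN=CC1(C)C` and `CC(C)O[C@H]1C=NSC1(C)C`, is drawn with a five-membered ring. The two rings differ in which carbon is bonded to the sulfur: in the former it is the carbon with the isopropoxy group, in the latter the carbon with the two methyl groups.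

Three things stay open. How far have the new bonds come when each path reaches its transition state? How high does each barrier stand? And what differs between the two transition states in where the charge sits?

The charges are IAO charges and the bond orders are of Wiberg's kind, in the IAO basis, at B3LYP-D3(BJ)/def2-SVP. On the pairing with S1 bound to C2, C7-C8 stands at 32% of its change in bond order at the transition state of the methyl-bearing carbon at carbon path, and S1-C2 stands at 17% of its change in bond order. On the pairing with S1 bound to C8, C7-C2 stands at 32% of its change in bond order at the transition state of the methyl-bearing carbon at sulfur path, and S1-C8 stands at 23% of its change in bond order. The transition state is early in both paths.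

The energies enter here. Energies are given in electronic energy at ωB97M-V/def2-TZVP//B3LYP-D3(BJ)/def2-SVP in the gas phase, unless something else is named, and a barrier is counted from the separated molecules. Both paths start from the same two molecules. In the calculation, going from the methyl-bearing carbon at sulfur path to the methyl-bearing carbon at carbon path lowers the barrier in electronic energy above the separated molecules at ωB97M-V/def2-TZVP//B3LYP-D3(BJ)/def2-SVP in the gas phase by 7.7 kcal/mol, from 15.2 kcal/mol to 7.5 kcal/mol. The methyl-bearing carbon at carbon path is favoured over the methyl-bearing carbon at sulfur path, of the paths computed. For the same two paths, the barrier in electronic energy above the separated molecules at B3LYP-D3(BJ)/def2-SVP in the gas phase on the methyl-bearing carbon at sulfur path, 9.7 kcal/mol, is higher than that on the methyl-bearing carbon at carbon path, 1.8 kcal/mol. Turning to the products, the reaction energy in electronic energy between the separate, relaxed molecules of the two sides at ωB97M-V/def2-TZVP//B3LYP-D3(BJ)/def2-SVP in the gas phase on the methyl-bearing carbon at carbon path, -51.8 kcal/mol, is lower than that on the methyl-bearing carbon at sulfur path, -48.0 kcal/mol.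

Back at the transition states, the charges on the atoms that form the new bonds can be set side by side. On the path with S1 bound to C2, the calculation has 0.09 e on C2 at the transition state of the methyl-bearing carbon at carbon path and -0.04 e on C8. The path with S1 bound to C8 shows 0.02 e on C8 at the transition state of the methyl-bearing carbon at sulfur path and 0.03 e on C2. For the end of the chain that carries the hydrogen, the charge on C7 at the transition state of the methyl-bearing carbon at sulfur path, -0.07 e, is more negative than that at the transition state of the methyl-bearing carbon at carbon path, -0.04 e. For the sulfur end, the charge on S1 at the transition state of the methyl-bearing carbon at sulfur path, -0.02 e, is more positive than that at the transition state of the methyl-bearing carbon at carbon path, -0.13 e.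

Does the charge on S1 at the transition state go along with the barrier in this pair?

In this pair the lower barrier in electronic energy above the separated molecules at ωB97M-V/def2-TZVP//B3LYP-D3(BJ)/def2-SVP in the gas phase goes with the more negative charge on S1 at the transition state.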